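`C[C@H:4]1[CH:9]=[C:5](OC(F)(F)F)[CH2:3][S:6]1(=O)=O`

Exchange the group on C5 of a five-membered ring that expels sulfur dioxide, and what moves: the barrier, the transition state, the end of the step, or all three? The two reactants are `C[C@H:4]1[CH:9]=[C:5](OC(F)(F)F)[CH2:3][S:6]1(=O)=O`, the trifluoromethoxy member, and `CC(=O)OC[C:5]1=[CH:9][C@H:4](C)[S:6](=O)(=O)[CH2:3]1`, the acetoxymethyl member. Apart from that one group they are the same molecule: S6 carries two oxygens and stands in the ring between C3 and C4, C4 carries a methyl group, and a double bond joins C9 and C5. In each reaction two bonds break, C3-S6 and C4-S6, and sulfur dioxide leaves. In the same step C4-C9 rises to a double bond, C5-C3 rises to a double bond and C9-C5 drops to a single bond, ending at the open diene `C=C(/C=C/C)OC(F)(F)F` or `C=C(/C=C/C)COC(C)=O`.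

The varied group stands on C5. That atom keeps its three neighbours and loses no bond, yet two of its bonds change order. It is also joined directly to C3, a carbon that parts from sulfur. C4, the other carbon bonded to S6, is separated from C5 by C9. Three questions are open. Does the exchange touch the barrier, and in which direction? Does the bond at C3, beside the group, differ between the members? Does the end of the step differ?

The barrier comes up for discussion now, and with it the convention for all energies: energies are given in electronic energy at ωB97M-V/def2-TZVP//B3LYP-D3(BJ)/def2-SVP in the gas phase, unless something else is named, and a barrier is counted from the reactant at its lowest located minimum. From the acetoxymethyl member to the trifluoromethoxy member the barrier in electronic energy above the reactant at its lowest located minimum at ωB97M-V/def2-TZVP//B3LYP-D3(BJ)/def2-SVP in the gas phase goes up by 1.6 kcal/mol, from 30.7 kcal/mol to 32.3 kcal/mol.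

The transition states come next, opening with the bond beside the group. Bond orders are Wiberg bond orders in the IAO basis, at B3LYP-D3(BJ)/def2-SVP. The optimised structures carry a C3-S6 distance of 2.19 Å at the transition state of the trifluoromethoxy member and a C3-S6 distance of 2.22 Å at the transition state of the acetoxymethyl member. How do the bond at C4 and the progress of both breaking bonds compare between the members? The two members are about the same in the C4-S6 distance, the mean share of their change in bond order that the two breaking bonds have made and the synchronicity, all at the transition state. Within each member, the two breaking bonds can then be set side by side. C3-S6 at the transition state of the trifluoromethoxy member, 2.19 Å, is shorter than C4-S6, 2.42 Å, and C3-S6 at the transition state of the acetoxymethyl member, 2.22 Å, is shorter than C4-S6, 2.40 Å. As for the place of the saddle point on the path, the transition state is central in both members.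

Where does the step end? The reaction energy in electronic energy between the separate, relaxed molecules of the two sides at ωB97M-V/def2-TZVP//B3LYP-D3(BJ)/def2-SVP in the gas phase for the trifluoromethoxy member, 14.2 kcal/mol, is lower than that for the acetoxymethyl member, 17.7 kcal/mol. A second pair of barriers closes the comparison: the barrier in electronic energy above the reactant at its lowest located minimum at B3LYP-D3(BJ)/def2-SVP in the gas phase for the trifluoromethoxy member, 18.8 kcal/mol, is higher than that for the acetoxymethyl member, 16.2 kcal/mol.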